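What is the barrier of the step `C[N+:10](=[CH2:7])[CH-:6][C:9](C(F)(F)F)=[C:4](C)[CH3:1]>>C[N:10]([CH3:7])/[CH:6]=[C:9](/C(F)(F)F)[C:4](C)=[CH2:1]`, and what number does it take in each kind of energy?

H1-C7 has to form and H1-C1 has to break. C1 is one of the two methyl carbons on C4, and C7 is the methylene end on N10. H1 leaves one end of the chain C1, C4, C9, C6, N10, C7 and arrives at the other end. In the drawn structures, C1-C4 rises to a double bond, C9-C6 rises to a double bond, C4-C9 drops to a single bond and N10-C7 drops to a single bond. The formal charges on N10 and C6 are gone in the product, where N10 carries two methyl groups, one of them built from C7 and H1, and C9 keeps its trifluoromethyl group.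

The step drawn here, read from left to right, is a [1,6] shift of hydrogen from a methyl group, cis to the dipole on the far carbon of the vinyl group, to the methylene end of a vinyl azomethine ylide, giving an N-methyl-1-aminodiene.

How high is the saddle point between these two ends of the path? How far does that figure move from one kind of energy to the next? Where does the step end, counted against the reactant?

The level is ωB97M-V/def2-TZVP//B3LYP-D3(BJ)/def2-SVP in the gas phase, the energies are given in electronic energy and a barrier is counted from the reactant at its lowest located minimum, unless something else is named. For the transfer of H1 from C1 to C7, the calculation gives a 5.8 kcal/mol barrier above the reactant at its lowest located minimum, in electronic energy at ωB97M-V/def2-TZVP//B3LYP-D3(BJ)/def2-SVP in the gas phase. This bare figure is the starting point for each kind of energy below.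

Zero-point energy is the next term, and with it the saddle point stands at a 4.0 kcal/mol barrier above the reactant at its lowest located minimum, in electronic energy with zero-point energy at ωB97M-V/def2-TZVP//B3LYP-D3(BJ)/def2-SVP in the gas phase. The enthalpy of activation is the enthalpy difference between the saddle point and the reactant minimum, which is the electronic energy difference plus the zero-point energy, thermal energy and pressure-volume terms. For the same saddle point the enthalpy comes out as a 3.5 kcal/mol barrier above the reactant at its lowest located minimum, in enthalpy at ωB97M-V/def2-TZVP//B3LYP-D3(BJ)/def2-SVP in the gas phase. Free energy comes next, and the calculation places the saddle point at a 4.5 kcal/mol barrier above the reactant at its lowest located minimum, in free energy (harmonic, 1 atm) at ωB97M-V/def2-TZVP//B3LYP-D3(BJ)/def2-SVP in the gas phase. The treatment of the low modes is the next choice inside free energy, and it gives a 4.5 kcal/mol barrier above the reactant at its lowest located minimum, in free energy (low modes after Grimme, 1 atm) at ωB97M-V/def2-TZVP//B3LYP-D3(BJ)/def2-SVP in the gas phase. The standard state is the remaining choice: the harmonic treatment gives a 4.5 kcal/mol barrier above the reactant at its lowest located minimum, in free energy (harmonic, 1 M) at ωB97M-V/def2-TZVP//B3LYP-D3(BJ)/def2-SVP in the gas phase. With the low modes treated in the same way as before, that standard state comes with a 4.5 kcal/mol barrier above the reactant at its lowest located minimum, in free energy (low modes after Grimme, 1 M) at ωB97M-V/def2-TZVP//B3LYP-D3(BJ)/def2-SVP in the gas phase.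

Where the step leads is the remaining question. This path has a -24.7 kcal/mol reaction energy between the minima at the two ends of the path, in electronic energy at B3LYP-D3(BJ)/def2-SVP in the gas phase. The same minima show a -28.5 kcal/mol reaction energy between the minima at the two ends of the path, in electronic energy at ωB97M-V/def2-TZVP//B3LYP-D3(BJ)/def2-SVP in the gas phase.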